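When furan adds across the alkene of this ketone, are the two new bonds equally long at the saddle point? Here is the step as drawn: `c1c(ccc(c1)OC[C@H]1OC1)C(/[CH:7]=[CH:4]/c1ccsc1)=O.[cH:3]1[cH:6][cH:8][cH:2]o1>>c1(ccc(C([C@H:7]2[C@H:4](c3ccsc3)[C@@H:3]3O[C@H:2]2[CH:8]=[CH:6]3)=O)cc1)OC[C@H]1OC1`. The reaction is a Diels-Alder reaction.

Read the labels with me. In the substrate, C7 and C4 are the two alkene carbons: C7 is bonded to the carbonyl carbon, and C4 carries the thiophene ring. On the other side of the carbonyl sits a benzene ring with an ether chain bearing an epoxide, and you find that part unchanged in the product. In the furan, C3 and C2 are the two carbons bonded to the ring oxygen, and C6 and C8 lie between them.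

What must change? Two bonds form, C4-C3 and C7-C2, and none breaks. C7-C4 falls to a single bond. C3-C6 and C8-C2 drop to single bonds, while C6-C8 turns into a double bond. In the product, you have a six-membered carbon ring with the oxygen as a bridge. Both energies and geometries come from a neural network potential named OrbMol v2. The potential was built to copy ωB97M-V with def2-TZVPD. Energies and geometries both include a correction from a small network taught on similar steps at the potential's target DFT level.

You have two different groups on C7 and C4. What do the new bonds look like at the saddle point? C4-C3 in the transition structure, 2.01 Å, is shorter than C7-C2, 2.21 Å. And in the product? You find C4-C3 measuring 1.56 Å at the product end and a C7-C2 distance of 1.57 Å at the end of the path.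

A note before you read the next numbers: Wiberg bond orders and charges were taken from GFN2-xTB. How far have the bonds changed at the transition state? The new bonds show a bond order of 0.43 for C4-C3 at the saddle and a bond order of 0.31 for C7-C2. The alkene carbons show a bond order of 1.36 for C7-C4. Around the furan ring you read a bond order of 1.28 for C3-C6, a bond order of 1.56 for C6-C8 and a bond order of 1.32 for C8-C2.

Which partner gives electrons? The furan has given up electron density at the transition state, and the substrate has taken up electron density at the saddle point.

Now for the energies. Note the convention: gas-phase electronic energy is meant, counted from the separate molecules. How high is the climb? The calculation yields a 19.0 kcal/mol barrier. And where does the step come out? You are left with a -10.5 kcal/mol reaction energy, between the separate, relaxed molecules of the two sides. The path was followed from one starting conformer. The carbonyl group on the alkene lies under the diene (endo), and the other approach is not told here.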